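3-cyanophenyl member: `C[N+:9]([B-:6](F)(F)[CH2:3][C:1](c1cccc(C#N)c1)=[CH2:5])=[CH2:8]>>C[N:9]([B:6](F)F)[CH2:8][CH2:5][C:1](c1cccc(C#N)c1)=[CH2:3]`

Isopropyl member: `CC(C)[C:1](=[CH2:5])[CH2:3][B-:6](F)(F)[N+:9](C)=[CH2:8]>>CC(C)[C:1]([CH2:5][CH2:8][N:9](C)[B:6](F)F)=[CH2:3]`

Read from left to right, both reactions drawn here are of one class: each is a transfer of the allyl group from boron to the imine carbon within the adduct of an allylborane with an imine, over a ring of six, giving an aminoborane.

One group is all that changes between the two drawings: C1 bears a 3-cyanophenyl group in the 3-cyanophenyl member and an isopropyl group in the isopropyl member. The rest is atom for atom the same, and the labels are the same in both. Each reactant is a neutral molecule with two formal charges. B6 is negative and carries two fluorines, C3 and N9; N9 is positive and carries a methyl group and a double bond to the methylene carbon C8. C3 is a methylene carbon joined to C1, and C1 has a double bond to the terminal methylene C5. As drawn, C5-C8 forms and C3-B6 breaks. In the same step, C1-C3 rises to a double bond, while C5-C1 and N9-C8 each drop to a single bond. The changed group sits on C1, which neither gains nor loses a bonded partner. C1 is the middle carbon of the allyl unit, directly bonded to C3 and C5, the carbons at which the breaking and forming bonds end. The group itself lies outside the ring of reacting atoms. In the 3-cyanophenyl member, the cyano group sits on the benzene ring, meta to the bond to C1. Each product is an open-chain aminoborane with no formal charges: N9 carries the methyl group, C8 and a boron bearing two fluorines. C8 and C5 link N9 to C1, and C1 has a terminal double bond to C3.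

The two barriers have the same kind of zero: the reactant at its lowest located minimum; one set of geometries, from B3LYP-D3(BJ)/def2-SVP, serves both kinds of energy, and the harmonic frequencies come from there too; every barrier below is computed at B3LYP-D3(BJ)/def2-SVP in the gas phase; two barriers that lie 1.0 kcal/mol or less apart count as too close to call; the free energies are for 298.15 K, each molecule taken as an ideal gas at 1 atm.

The 3-cyanophenyl member comes to a barrier of 4.7 kcal/mol in electronic energy, the isopropyl member to one of 3.7 kcal/mol; the gap, 1.0 kcal/mol, is too close to call.

In free energy one finds a barrier of 6.4 kcal/mol for the 3-cyanophenyl member and of 5.0 kcal/mol for the isopropyl member; between the two lies a gap of 1.4 kcal/mol, the isopropyl member being the lower.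

Between electronic energy and free energy the two barriers move by +1.7 kcal/mol (the 3-cyanophenyl member) and +1.3 kcal/mol (the isopropyl member); with its sign, as the isopropyl member's barrier less the 3-cyanophenyl member's, the gap reads -1.0 kcal/mol and then -1.4 kcal/mol: a move of 0.4 kcal/mol.

Among 182 counted pairs that 134 reactions of the class form, the median size of a barrier's move is 1.6 kcal/mol, that of a gap's move 0.3 kcal/mol; 0.6 kcal/mol or less is the move of eight gaps in ten; the order that is called in electronic energy, in 117 pairs, stands in free energy in 106, is turned round in none and is too close to call in 11; this pair is one of those counted.

As for a further pair of this class, the gap in free energy is usually found within 0.6 kcal/mol of the gap in electronic energy; against a gap's 0.3 kcal/mol, a barrier's own median move is 1.6 kcal/mol: twice as much or more; the 0.6 kcal/mol comes from the spread of the gaps' moves and says nothing of the error of the harmonic treatment.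

With 0.4 kcal/mol, the move of this pair's gap lies within the allowance of 0.6 kcal/mol; in electronic energy the two are too close to call; in free energy the isopropyl member has the lower barrier.

How often such an estimate holds was counted on some computed cases of the class; for further cases it may hold less often.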